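What happens in `[CH:6]#[N+:1][CH2-:4].CC(=O)c1ccc([C:8]#[C:2]C)cc1>>CC(=O)c1ccc([C:8]2=[C:2](C)[CH:6]=[N:1][CH2:4]2)cc1`, and how high is its barrier?

Two bonds have to be made, C6-C2 and C4-C8, and two triple bonds each have to give up one of their three links: the one between C6 and N1, and C2-C8. As drawn, from left to right, this step is a 1,3-dipolar cycloaddition of a nitrile ylide to an alkyne.

The nitrile ylide `[CH:6]#[N+:1][CH2-:4]` is a chain of three heavy atoms. C6, at one end, bears a single hydrogen and shares its triple bond with N1, which carries the formal positive charge. C4, at the other end, is a methylene carbon with the formal negative charge, tied to N1 by a single bond. The alkyne `CC(=O)c1ccc([C:8]#[C:2]C)cc1` has different groups on its two carbons. C2 bears a methyl group. C8 bears a benzene ring, and that ring carries an acetyl group para to C8. The pairing as drawn joins the hydrogen-bearing end of the ylide to the methyl-bearing carbon of the alkyne, and the methylene end to the aryl-bearing carbon. The product `CC(=O)c1ccc([C:8]2=[C:2](C)[CH:6]=[N:1][CH2:4]2)cc1` holds a new five-membered ring of four carbons and one nitrogen, with no formal charges. In that ring C2-C8 is a double bond, and C6, which keeps its hydrogen, is doubly bonded to N1.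

The geometries come from B3LYP-D3(BJ)/def2-SVP; the barriers, electronic energies in the gas phase, count from the complex of the two partners. 11.9 kcal/mol at B3LYP-D3(BJ)/def2-SVP, 12.5 kcal/mol at B3LYP-D3(BJ)/def2-TZVP: this step's barrier moves by +0.6 kcal/mol between the two. For that change the class's median is +0.4 kcal/mol over 42 steps computed alike; eight of ten lie between -0.2 kcal/mol and +0.6 kcal/mol; this step lies at the upper edge of that span. From B3LYP-D3(BJ)/def2-SVP to B3LYP-D3(BJ)/def2-TZVP the class hardly moves in the median, by +0.4 kcal/mol; a next step of this class computed alike is best given the allowance: 0.6 kcal/mol around its barrier at B3LYP-D3(BJ)/def2-SVP with the median added, which held for eight of ten or more of the counted steps. 0.6 kcal/mol is this step's miss with nothing added, 0.2 kcal/mol its miss with the median added (11.9 kcal/mol gives 12.3 kcal/mol, against 12.5 kcal/mol at B3LYP-D3(BJ)/def2-TZVP); the second is within the allowance. The 42 steps counted include this step.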